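`Fc1ccc(/[CH:4]=[CH:3]/[CH2:9][B:6](F)F)cc1`

We start at the board from the bonds B6-C4 and B6-C9, which stand in this reaction: `Fc1ccc(/[CH:4]=[CH:3]/[CH2:9][B:6](F)F)cc1>>Fc1ccc([C@H:4]([B:6](F)F)[CH:3]=[CH2:9])cc1`. B6-C4 forms and B6-C9 breaks. So the boron atom, with its two fluorines, leaves the methylene carbon C9 and ends on C4, the carbon that carries the fluorinated benzene ring. Along the chain, C3-C4 drops to a single bond and C9-C3 rises to a double bond. The step drawn here, read from left to right, is a 1,3-borotropic shift of an allylboron compound.

We work from one set of geometries. The saddle point and the minima on both sides are optimised at B3LYP-D3(BJ)/def2-SVP in the gas phase, and every other level we write up today is a single point on those geometries. Two questions go on the board. How high is the barrier for this step? And how far does that number differ from level to level?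

What follows is electronic energy at B3LYP-D3(BJ)/def2-SVP in the gas phase, with each barrier counted from the reactant at its lowest located minimum, wherever nothing else is named. The optimised saddle point gives us a 32.9 kcal/mol barrier in electronic energy above the reactant at its lowest located minimum at B3LYP-D3(BJ)/def2-SVP in the gas phase. Between the two ends of the step, the calculation finds a reaction energy that comes to 6.6 kcal/mol in electronic energy between the reactant and the product, each at its lowest located minimum at B3LYP-D3(BJ)/def2-SVP in the gas phase.

Now we go through the other levels by name, one functional after another. We begin with the level whose name shares its functional with the geometry's own and carries another basis set. Here the step faces a 35.1 kcal/mol barrier in electronic energy above the reactant at its lowest located minimum at B3LYP/6-31G(d)//B3LYP-D3(BJ)/def2-SVP in the gas phase. Its two ends show a reaction energy that comes to 8.0 kcal/mol in electronic energy between the reactant and the product, each at its lowest located minimum at B3LYP/6-31G(d)//B3LYP-D3(BJ)/def2-SVP in the gas phase. In electronic energy in the gas phase, the change from B3LYP-D3(BJ)/def2-SVP to B3LYP/6-31G(d)//B3LYP-D3(BJ)/def2-SVP raises the barrier, counted from the reactant at its lowest located minimum, by 2.2 kcal/mol.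

Next comes a pair of levels that share a functional and differ in basis set. We write down a 28.1 kcal/mol barrier in electronic energy above the reactant at its lowest located minimum at PBE0-D3(BJ)/def2-SVP//B3LYP-D3(BJ)/def2-SVP in the gas phase for the step. Its two ends carry a reaction energy that comes to 6.9 kcal/mol in electronic energy between the reactant and the product, each at its lowest located minimum at PBE0-D3(BJ)/def2-SVP//B3LYP-D3(BJ)/def2-SVP in the gas phase. In electronic energy in the gas phase, the change from B3LYP-D3(BJ)/def2-SVP to PBE0-D3(BJ)/def2-SVP//B3LYP-D3(BJ)/def2-SVP lowers the barrier, counted from the reactant at its lowest located minimum, by 4.8 kcal/mol. The partner of that pair brings a 30.5 kcal/mol barrier in electronic energy above the reactant at its lowest located minimum at PBE0-D3(BJ)/def2-TZVP//B3LYP-D3(BJ)/def2-SVP in the gas phase. Beside it we put a reaction energy that comes to 7.0 kcal/mol in electronic energy between the reactant and the product, each at its lowest located minimum at PBE0-D3(BJ)/def2-TZVP//B3LYP-D3(BJ)/def2-SVP in the gas phase. In electronic energy in the gas phase, the change from B3LYP-D3(BJ)/def2-SVP to PBE0-D3(BJ)/def2-TZVP//B3LYP-D3(BJ)/def2-SVP lowers the barrier, counted from the reactant at its lowest located minimum, by 2.4 kcal/mol.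

Two levels remain, each with a functional of its own. One of them brings a 29.5 kcal/mol barrier in electronic energy above the reactant at its lowest located minimum at M06-2X/6-311+G(d,p)//B3LYP-D3(BJ)/def2-SVP in the gas phase. Beside it goes a reaction energy that comes to 5.3 kcal/mol in electronic energy between the reactant and the product, each at its lowest located minimum at M06-2X/6-311+G(d,p)//B3LYP-D3(BJ)/def2-SVP in the gas phase. In electronic energy in the gas phase, the change from B3LYP-D3(BJ)/def2-SVP to M06-2X/6-311+G(d,p)//B3LYP-D3(BJ)/def2-SVP lowers the barrier, counted from the reactant at its lowest located minimum, by 3.4 kcal/mol. The other one brings a 33.1 kcal/mol barrier in electronic energy above the reactant at its lowest located minimum at ωB97X-D/def2-TZVP//B3LYP-D3(BJ)/def2-SVP in the gas phase. Its two ends show a reaction energy that comes to 6.0 kcal/mol in electronic energy between the reactant and the product, each at its lowest located minimum at ωB97X-D/def2-TZVP//B3LYP-D3(BJ)/def2-SVP in the gas phase. In electronic energy in the gas phase, the change from B3LYP-D3(BJ)/def2-SVP to ωB97X-D/def2-TZVP//B3LYP-D3(BJ)/def2-SVP moves the barrier, counted from the reactant at its lowest located minimum, by 0.2 kcal/mol: the two values count as about the same.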